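I start with what is drawn: `c1cc(-c2ncco2)cc([C:10]2=[CH:4][C:6](=[O:7])[C:9](=[O:3])[O:1]2)c1>>c1cc(-c2ncco2)cc([C:10]([CH:4]=[C:6]=[O:7])=[O:1])c1.[C-:9]#[O+:3]`. C10 carries the aryl ring with its oxazolyl group. C10 is also joined to O1 and double-bonded to C4. C6 bears the carbonyl oxygen O7. C9 bears the carbonyl oxygen O3 and sits between C6 and O1. I count five atoms in the ring. Both bonds that break, O1-C9 and C9-C6, end on C9. C9 leaves with O3 as the small molecule on the right.

As drawn, from left to right, this step is a loss of carbon monoxide from a furan-2,3-dione to an alpha-oxoketene.

How hard should this be? The forecaster reasoned that the bond between the two carbonyl carbons would be weak. It reasoned that the strong triple bond of the departing carbon monoxide would weaken the ring carbon-oxygen bond further. The forecaster judged that a cyclic shift of electrons would stabilise the transition state. It expected the aryl group to help by conjugating with the developing ketone.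

For the reaction energy, the forecaster reasoned that new pi bonds would compensate for the two broken sigma bonds. It concluded that the step would be mildly uphill.

Now I need an energy, and I fix my terms: what follows is electronic energy at ωB97M-V/def2-TZVP on geometries from B3LYP-D3(BJ)/def2-SVP in the gas phase wherever nothing else is named, with each barrier counted from the reactant at its lowest located minimum. For the saddle point, the calculation gives a barrier in electronic energy above the reactant at its lowest located minimum at ωB97M-V/def2-TZVP//B3LYP-D3(BJ)/def2-SVP in the gas phase that comes to 27.9 kcal/mol. The blind forecast of 32.0 kcal/mol for the barrier in electronic energy above the reactant at its lowest located minimum at ωB97M-V/def2-TZVP//B3LYP-D3(BJ)/def2-SVP in the gas phase was 4.1 kcal/mol too high.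

I go through the kinds of energy one at a time. With the zero-point term, I have a barrier in electronic energy with zero-point energy above the reactant at its lowest located minimum at ωB97M-V/def2-TZVP//B3LYP-D3(BJ)/def2-SVP in the gas phase that comes to 25.2 kcal/mol. Enthalpy comes next, with a barrier in enthalpy above the reactant at its lowest located minimum at ωB97M-V/def2-TZVP//B3LYP-D3(BJ)/def2-SVP in the gas phase that comes to 25.9 kcal/mol.

The free energy of activation is the free-energy gap between the reactant and the saddle point, the quantity that enters the rate constant.

Here I get a barrier in free energy (harmonic, 1 atm) above the reactant at its lowest located minimum at ωB97M-V/def2-TZVP//B3LYP-D3(BJ)/def2-SVP in the gas phase that comes to 23.7 kcal/mol.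

Now I keep the geometries and change the method. On the geometries optimised at B3LYP-D3(BJ)/def2-SVP, the saddle point's and those of the minima on both sides, the barrier in electronic energy above the reactant at its lowest located minimum in the gas phase comes to 28.1 kcal/mol at B3LYP-D3(BJ)/def2-SVP, 27.2 kcal/mol at B3LYP-D3(BJ)/6-31G(d), 30.7 kcal/mol at M06-2X/6-31G(d), 29.8 kcal/mol at ωB97X-D/def2-TZVP and 27.9 kcal/mol at ωB97M-V/def2-TZVP.

Continuum media come last. Going from the gas phase to the SMD (solvation model based on density) continuum model of toluene at B3LYP-D3(BJ)/def2-SVP, in electronic energy, raises the barrier, counted from the reactant at its lowest located minimum, by 2.9 kcal/mol. I turn to the other medium. Going from the gas phase to the SMD (solvation model based on density) continuum model of acetonitrile at B3LYP-D3(BJ)/def2-SVP, in electronic energy, raises the barrier, counted from the reactant at its lowest located minimum, by 4.6 kcal/mol.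

Where does the step lead? The path ends with a 12.0 kcal/mol reaction energy in electronic energy between the minima at the two ends of the path at ωB97M-V/def2-TZVP//B3LYP-D3(BJ)/def2-SVP in the gas phase. The two sides apart show a 13.8 kcal/mol reaction energy in electronic energy between the separate, relaxed molecules of the two sides at ωB97M-V/def2-TZVP//B3LYP-D3(BJ)/def2-SVP in the gas phase. The blind forecast of 8.0 kcal/mol for the reaction energy in electronic energy between the separate, relaxed molecules of the two sides at ωB97M-V/def2-TZVP//B3LYP-D3(BJ)/def2-SVP in the gas phase was 5.8 kcal/mol too low.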